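Start with the reaction as drawn: `C[C:5]1=[N+:9]([O-:3])CCC1.COC(=O)C[C:8]#[CH:7]>>COC(=O)C[C:8]1=[CH:7][C@@:5]2(C)CCC[N:9]2[O:3]1`. What sits on the reacting atoms? In `C[C:5]1=[N+:9]([O-:3])CCC1`, C5 carries a methyl group and is double-bonded to N9, while N9 carries O3, with a formal positive charge on N9 and a formal negative one on O3. On the alkyne, C7 bears a hydrogen and C8 bears the group you are going to vary. In this member that group is (methoxycarbonyl)methyl, with a methylene between the ester and C8. In the other member a 3-furyl ring is bonded straight to C8, as you see in `[CH:7]#[C:8]c1ccoc1`. The change therefore stands on an atom that gains a bond: O3-C8 forms there, and C5-C7 forms at the other end of the alkyne.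

What would you guess from the structures alone? The forecaster reasoned that the methylene would insulate the ester from the triple bond. It argued that this group could not delocalize charge or spin building up at C8. The forecaster expected the conjugated furan ring to spread a developing electron deficiency at C8 into its pi system. The forecaster judged that this help at the transition state would exceed the extra conjugation in the starting alkyne. The forecaster expected the 3-furyl member to have the lower barrier, and it guessed a size for the gap.

The level is ωB97M-V/def2-TZVP//B3LYP-D3(BJ)/def2-SVP in the gas phase, the energies are given in electronic energy and a barrier is counted from the separated molecules, unless something else is named. On the ranking of the two members, the blind forecast that the 3-furyl member would have the lower barrier does not hold: the barrier in electronic energy above the separated molecules at ωB97M-V/def2-TZVP//B3LYP-D3(BJ)/def2-SVP in the gas phase for the (methoxycarbonyl)methyl member, 10.6 kcal/mol, is lower than that for the 3-furyl member, 12.5 kcal/mol. The blind forecast of 1.5 kcal/mol for the gap by which the 3-furyl member would lie below the other, both barriers taken in electronic energy above the separated molecules at ωB97M-V/def2-TZVP//B3LYP-D3(BJ)/def2-SVP in the gas phase, came out 3.4 kcal/mol too large. What does the swap do in a single figure? The barrier in electronic energy above the separated molecules at ωB97M-V/def2-TZVP//B3LYP-D3(BJ)/def2-SVP in the gas phase of the 3-furyl member lies 1.9 kcal/mol above that of the (methoxycarbonyl)methyl member. For comparison, the barrier in electronic energy above the separated molecules at B3LYP-D3(BJ)/def2-SVP in the gas phase for the (methoxycarbonyl)methyl member, 5.4 kcal/mol, is lower than that for the 3-furyl member, 7.6 kcal/mol.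

Now look at each transition state. The group stands on C8. The next bond to ask about is O3-C8. Here O3-C8 at the transition state of the (methoxycarbonyl)methyl member, 2.10 Å, is shorter than that bond at the transition state of the 3-furyl member, 2.17 Å. What about the other new bond, at C7? The optimised structures give C5-C7 measuring 2.16 Å at the transition state of the (methoxycarbonyl)methyl member, beside C5-C7 measuring 2.13 Å at the transition state of the 3-furyl member. Next, the charges on the reacting atoms. By bond order is meant the Wiberg bond order in the IAO basis, by charge the IAO charge, at B3LYP-D3(BJ)/def2-SVP. With those terms settled, the two members are about the same in the charge on C5, the charge on O3, the charge on C7 and the charge on C8, all at the transition state. How far along the path do these saddle points stand? The transition state is early in both members. And where does the step end? The reaction energy in electronic energy between the separate, relaxed molecules of the two sides at ωB97M-V/def2-TZVP//B3LYP-D3(BJ)/def2-SVP in the gas phase for the (methoxycarbonyl)methyl member, -50.8 kcal/mol, is lower than that for the 3-furyl member, -48.6 kcal/mol.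

Which distance goes with the barrier in this pair?

In this pair the lower barrier in electronic energy above the separated molecules at ωB97M-V/def2-TZVP//B3LYP-D3(BJ)/def2-SVP in the gas phase goes with the shorter O3-C8 distance at the transition state.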